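Bonds to make and break, from the drawing: `C[n:5]1[n:8][n:4][c:2](-c2ccccc2-c2ccc(Br)cc2)[n:1]1>>C[N-:5][N+:1]#[C:2]c1ccccc1-c1ccc(Br)cc1.[N:8]#[N:4]`. As drawn, from left to right, this step is a loss of dinitrogen from a 2-substituted tetrazole to a nitrile imine. Break list: C2-N4 and N5-N8. Make list: empty. Reactant: a five-membered ring of four nitrogens and one carbon, running N1, C2, N4, N8, N5 and back to N1. C2 is the one ring carbon, and it carries the aryl group: a phenyl ring with a para-bromophenyl ring on the position ortho to C2. On the outer ring, the bromine stands opposite the link between the two benzene rings. N5 carries the methyl group, while N1, N4 and N8 carry no substituent. Neither C2 nor N5 has a hydrogen on it. Breaking C2-N4 and N5-N8 opens the ring at two places, and its atoms end up in two products: N4 and N8 in one, N1, C2 and N5 in the other. The first product is dinitrogen, with N8-N4 drawn as a triple bond and no formal charge on either atom. The second is an open chain: the aryl group on C2, C2-N1 drawn as a triple bond, then N5 with its methyl group. It has a formal plus on N1 and a formal minus on N5, whereas the reactant as drawn has no formal charges. The barriers told here are electronic energies, all at B3LYP-D3(BJ)/def2-SVP; the geometries are those optimised in the gas phase, and a solvent model enters by single-point energies on them; every barrier is taken from the reactant at its lowest located minimum. In the gas phase this step's barrier is 42.0 kcal/mol; in a conductor-like polarizable continuum model of toluene it is 44.0 kcal/mol, and the shift is +2.0 kcal/mol. In the class as counted, 274 steps, this change of medium moves the barrier by +1.7 kcal/mol in the median; +0.6 kcal/mol to +2.0 kcal/mol covers eight of ten steps; this step, itself counted, lies at the upper edge of that span. With a further step of the class in view, the class's rule gives that step's barrier in the conductor-like model of toluene as the one in the gas phase plus 1.7 kcal/mol, plus or minus 1.1 kcal/mol, the span's greatest distance from the median; no error of a continuum model is in that margin, only the spread of the shift; more than half of the median shift is margin here (1.1 kcal/mol of 1.7 kcal/mol): the direction carries to a further step, the size much less so. With this step's own numbers the rule reads 42.0 kcal/mol plus 1.7 kcal/mol, or 43.7 kcal/mol; computed in the conductor-like model of toluene, the barrier is 44.0 kcal/mol; the two lie 0.3 kcal/mol apart, inside the margin; with nothing added the gap would be 2.0 kcal/mol.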